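At the reactant end of the path, before any bond has started to change, all the atoms still sit in one molecule. The step as drawn runs `C[C:2]1(C)[C:9](=O)[O:6][C@@H:7]1c1ccncc1>>C[C:2](C)=[CH:7]c1ccncc1.O=[C:9]=[O:6]`. The step drawn here, read from left to right, is a loss of carbon dioxide from a beta-lactone ([2+2] cycloreversion to an alkene).

Start with the reactant, `C[C:2]1(C)[C:9](=O)[O:6][C@@H:7]1c1ccncc1`. Its four-membered ring is made of three carbons and one oxygen, and walking round it gives C2, C9, O6, C7 and back to C2. C9 is the carbonyl carbon: it carries a double-bonded oxygen outside the ring and a single bond to O6 inside it. C2 stands next to that carbonyl carbon and bears two methyl groups, so it has no hydrogen at all. C7 is the ring carbon bound to O6. It bears one hydrogen and a pyridine ring, attached through the ring carbon across from the pyridine nitrogen. C7 is also the one stereocentre in the molecule, drawn with a defined configuration.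

Now the bonds. C2-C9 breaks. C7-O6 breaks. These two bonds lie on opposite sides of the ring and share no atom. The remaining ring bonds change in order: C2-C7 rises to a double bond, and O6-C9 rises to a double bond. No new connection between atoms is made, since C2 and C7 are already joined in the reactant, as are O6 and C9.

That splits the ring into two molecules. One is the alkene `C[C:2](C)=[CH:7]c1ccncc1`, with C2 at one end of the double bond still carrying its two methyl groups, and C7 at the other end still carrying its hydrogen and the pyridine ring. The pyridine ring now sits directly on the double bond. The other is `O=[C:9]=[O:6]`, where C9 stands between O6 and the oxygen that was the carbonyl oxygen of the reactant. C7 has three neighbours in the alkene, so the stereocentre of the reactant is gone. The pyridine nitrogen and the two methyl groups keep all their bonds as drawn.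

Counted from the minimum at the reactant end of the path, the energies are electronic, at B3LYP-D3(BJ)/def2-SVP in the gas phase; how far a bond has come is measured by the share made of its change in Wiberg bond order from end to end of the path. This step's barrier is 39.3 kcal/mol and its reaction energy -16.2 kcal/mol. The saddle point in numbers: C2-C9 1.76 Å (bond order 0.57) and C7-O6 2.19 Å (bond order 0.19). On the mean the two breaking bonds have come 59% of their way at the saddle point; the 142 steps of its class computed alike show a median of 59%, eight of ten between 57% and 60%: this step lies at that median. Up to a reaction energy of -14.7 kcal/mol, their median, these steps make up the more downhill half, with saddle points at a median of 59%; the other half at 59%: within a point of each other: in this class the two halves do not part; this step is of the more downhill half. Beside two other classes computed alike, from the most downhill on, each with its median reaction energy and the median of how far the bonds have come at its saddle points: a 1,3-dipolar cycloaddition of an azomethine imine to an alkene, 120 steps: -37.5 kcal/mol, 31%; this step's class, 142 steps: -14.7 kcal/mol, 59%; a cheletropic loss of carbon monoxide from a cyclic ketone to a diene, 333 steps: +28.4 kcal/mol, 58%. Over the steps of this step's class the bond in C2-C9's place is the further along at the saddle point in 0 of every 100, the one in C7-O6's place in 98; in 2 the two are level or no call can be made; in this step C7-O6 is the further along. On a next step of this step's class allow for 2 points to either side of the class's median: eight of ten or more of its steps lie within that.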